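In the reaction as drawn, `FC(F)[C:5](CCCC/[CH:2]=[CH:8]/[CH:7]=[CH2:3])=[CH2:4]>>FC(F)[C@@:5]12CCCC[C@H:2]1[CH:8]=[CH:7][CH2:3][CH2:4]2`, C5 carries a difluoromethyl group and one end of a four-carbon tether, and its double bond runs to the methylene end C4. The tether ends at C2, which bears one hydrogen and is doubly bonded to C8, while C7 is doubly bonded to the methylene end C3. The step drawn here, read from left to right, is an intramolecular Diels-Alder reaction. C2-C5 and C3-C4 are the new bonds, C7-C8 rises to a double bond, and C3-C7, C8-C2 and C4-C5 each drop to a single bond. The product, `FC(F)[C@]12CCC=C[C@@H]1CCCC2`, consists of two six-membered rings fused at one bond. The transition state in the calculation is trans.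

The forecaster reasoned that the difluoromethyl group offered weak activation. The forecaster expected the quaternary centre at C5 to add cost at the transition state. The forecaster thought that the tether would reach the trans arrangement with ease. The forecaster judged that these terms would balance to fix the barrier. One would expect two new carbon-carbon single bonds in place of two pi bonds to release much energy, and the quaternary centre should temper that gain.

What follows is electronic energy at ωB97M-V/def2-TZVP on geometries from B3LYP-D3(BJ)/def2-SVP in the gas phase wherever nothing else is named, with each barrier counted from the reactant at its lowest located minimum. The calculation arrives at a barrier in electronic energy above the reactant at its lowest located minimum at ωB97M-V/def2-TZVP//B3LYP-D3(BJ)/def2-SVP in the gas phase that comes to 30.3 kcal/mol. The blind forecast of 28.0 kcal/mol for the barrier in electronic energy above the reactant at its lowest located minimum at ωB97M-V/def2-TZVP//B3LYP-D3(BJ)/def2-SVP in the gas phase came out 2.3 kcal/mol too low.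

The minimum at the reactant end of the path is a second zero, and from it the climb appears as a barrier in electronic energy above the minimum at the reactant end of the path at ωB97M-V/def2-TZVP//B3LYP-D3(BJ)/def2-SVP in the gas phase that comes to 23.4 kcal/mol.

Other levels on the same geometries come next. The barrier in electronic energy above the reactant at its lowest located minimum in the gas phase, always with the saddle point and the minima on both sides as optimised at B3LYP-D3(BJ)/def2-SVP, comes to 24.9 kcal/mol at B3LYP-D3(BJ)/def2-SVP, 26.4 kcal/mol at M06-2X/6-31G(d), 30.5 kcal/mol at ωB97X-D/6-311+G(d,p), 32.1 kcal/mol at ωB97X-D/def2-TZVP and 30.3 kcal/mol at ωB97M-V/def2-TZVP. Each of these can also be read as a shift. Set against B3LYP-D3(BJ)/def2-SVP, M06-2X/6-31G(d)//B3LYP-D3(BJ)/def2-SVP raises the barrier, counted from the reactant at its lowest located minimum, by 1.6 kcal/mol, both in electronic energy in the gas phase. The two remaining comparisons share that reference: set against B3LYP-D3(BJ)/def2-SVP, ωB97X-D/6-311+G(d,p)//B3LYP-D3(BJ)/def2-SVP raises the barrier, counted from the reactant at its lowest located minimum, by 5.6 kcal/mol, both in electronic energy in the gas phase, and set against B3LYP-D3(BJ)/def2-SVP, ωB97X-D/def2-TZVP//B3LYP-D3(BJ)/def2-SVP raises the barrier, counted from the reactant at its lowest located minimum, by 7.2 kcal/mol, both in electronic energy in the gas phase.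

Solvent models come last: going from the gas phase to a conductor-like polarizable continuum model of acetonitrile at B3LYP-D3(BJ)/def2-SVP, in electronic energy, moves the barrier, counted from the reactant at its lowest located minimum, by 0.3 kcal/mol, which counts as about the same, and going from the gas phase to the SMD (solvation model based on density) continuum model of acetonitrile at B3LYP-D3(BJ)/def2-SVP, in electronic energy, moves the barrier, counted from the reactant at its lowest located minimum, by 0.1 kcal/mol, which counts as about the same. Two further continuum models complete the survey: going from the gas phase to a conductor-like polarizable continuum model of toluene at B3LYP-D3(BJ)/def2-SVP, in electronic energy, moves the barrier, counted from the reactant at its lowest located minimum, by 0.2 kcal/mol, which counts as about the same, and going from the gas phase to the SMD (solvation model based on density) continuum model of toluene at B3LYP-D3(BJ)/def2-SVP, in electronic energy, moves the barrier, counted from the reactant at its lowest located minimum, by 0.1 kcal/mol, which counts as about the same.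

The step ends at a -37.9 kcal/mol reaction energy in electronic energy between the minima at the two ends of the path at ωB97M-V/def2-TZVP//B3LYP-D3(BJ)/def2-SVP in the gas phase. The geometry's own level has a -34.6 kcal/mol reaction energy in electronic energy between the minima at the two ends of the path at B3LYP-D3(BJ)/def2-SVP in the gas phase. The relaxed molecules give a -40.6 kcal/mol reaction energy in electronic energy between the separate, relaxed molecules of the two sides at ωB97M-V/def2-TZVP//B3LYP-D3(BJ)/def2-SVP in the gas phase. The blind forecast of -37.0 kcal/mol for the reaction energy in electronic energy between the separate, relaxed molecules of the two sides at ωB97M-V/def2-TZVP//B3LYP-D3(BJ)/def2-SVP in the gas phase came out 3.6 kcal/mol too high.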